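`COC(=O)[N:1]=[N+:5]=[N-:7].c1coc(C[C:4]#[CH:2])n1>>COC(=O)[n:1]1[n:5][n:7][c:4](Cc2ncco2)[cH:2]1`

`COC(=O)[N:1]=[N+:5]=[N-:7].FC(F)(F)OC[C:4]#[CH:2]>>COC(=O)[n:1]1[n:5][n:7][c:4](COC(F)(F)F)[cH:2]1`

Each of the two reactions drawn here, read from left to right, is a 1,3-dipolar cycloaddition of an azide to an alkyne.

The oxazol-2-yl member and the trifluoromethoxy member share the same azide, methyl azidoformate: a methoxycarbonyl group stands on N1 of the chain N1, N5, N7, and N7 is the free end of that chain. They also share the reacting part of the alkyne, in which C4 is triple-bonded to C2, C2 carries a hydrogen, and C4 carries a methylene carbon. In each reaction N1-C2 forms and N7-C4 forms, and no bond is drawn as breaking. N5-N7 and C2-C4 remain in place as bonds of the new ring.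

The one group that is changed stands on that methylene carbon. In the oxazol-2-yl member it is an oxazole ring, joined through the carbon that lies between its oxygen and its nitrogen. In the trifluoromethoxy member it is an oxygen bearing a trifluoromethyl group, and that oxygen is the atom bonded to the methylene carbon. The methylene carbon is the neighbour of C4, and the changed group lies one atom further off; it stands on no atom that gains a bond.

Each product holds a five-membered triazole ring of three nitrogens and two carbons. In this ring the methoxycarbonyl group remains on N1, C2 retains its hydrogen and lies between N1 and C4, and C4 bears the methylene carbon with the changed group.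

No structure is optimised anew for either level: the geometries are those of B3LYP-D3(BJ)/def2-SVP; for either member a barrier is the height above the separated molecules; a gap is called only where it is larger than 1.0 kcal/mol; the kind of energy and the medium stay the same throughout: electronic energy, in the gas phase.

At B3LYP/def2-SVP the barrier is 18.5 kcal/mol for the oxazol-2-yl member and 17.2 kcal/mol for the trifluoromethoxy member, a gap of 1.3 kcal/mol with the trifluoromethoxy member as the lower.

At B3LYP-D3(BJ)/def2-SVP one finds a barrier of 13.6 kcal/mol for the oxazol-2-yl member and of 12.2 kcal/mol for the trifluoromethoxy member: the trifluoromethoxy member has the lower one, by 1.4 kcal/mol.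

The change from B3LYP/def2-SVP to B3LYP-D3(BJ)/def2-SVP moves the oxazol-2-yl member's barrier by -4.9 kcal/mol and the trifluoromethoxy member's by -5.0 kcal/mol; with its sign, as the trifluoromethoxy member's barrier less the oxazol-2-yl member's, the gap reads -1.3 kcal/mol and then -1.4 kcal/mol: a move of 0.1 kcal/mol.

For the 420 pairs counted in this class, which 327 reactions make up, 6.4 kcal/mol is the median size of a barrier's move and 0.6 kcal/mol that of a gap's; eight of ten gaps move by 1.4 kcal/mol or less; the order that is called at B3LYP/def2-SVP, in 213 pairs, stands at B3LYP-D3(BJ)/def2-SVP in 163, is turned round in 7 and is too close to call in 43; the count holds this pair too.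

Turning to a further pair of the class, what the gap is at B3LYP/def2-SVP serves as the estimate at B3LYP-D3(BJ)/def2-SVP, and 1.4 kcal/mol is what eight of ten keep within; the barriers themselves move at least twice as far: 6.4 kcal/mol in the median against 0.6 kcal/mol; how true either level is lies outside these numbers.

The gap of this pair moves by 0.1 kcal/mol, which lies within the 1.4 kcal/mol of eight in ten; and the order stands: the lower barrier is the trifluoromethoxy member's at B3LYP/def2-SVP and at B3LYP-D3(BJ)/def2-SVP.

How often such an estimate holds was counted on some computed cases of the class; for further cases it may hold less often.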